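Notes to self, drawing first. In the carbodiimide `CCC[N:6]=[C:7]=[N:1]C`, the central C7 has only its two nitrogens as neighbours: N6 carries a propyl group and N1 a methyl group. The partner is formic acid, `[O:10]=[CH:3][OH:2]`, where C3 bears one hydrogen, the doubly bonded O10 and the hydroxyl oxygen O2, and H2 sits on O2. The right-hand side is a single molecule, `CCC/[N:6]=[C:7](/[NH:1]C)[O:10][CH:3]=[O:2]`. The step drawn here, read from left to right, is an addition of a carboxylic acid to a carbodiimide over a ring of six, giving the O-acylisourea. Two bonds are new on the product side, N1-H2 and C7-O10, and one is gone, O2-H2: H2 passes from O2 to N1. N1-C7 drops to a single bond. O10-C3 drops to a single bond as well, and C3-O2 rises to a double bond. In the product, C7 bears three heteroatoms: N6, N1 and O10. N1 bears the methyl group and the former H2. O10 bridges C7 and C3, and the formyl group on O10 is made up of C3, its hydrogen and O2. Neither oxygen of the product bears a hydrogen. A reaction energy is the difference between the separate, relaxed molecules of the two sides; the comparison is of electronic energies in the gas phase; both levels are run on one set of geometries, from B3LYP-D3(BJ)/def2-SVP. The reaction energy of this step is -20.2 kcal/mol at B3LYP-D3(BJ)/def2-SVP, -17.5 kcal/mol at ωB97M-V/def2-TZVP: the reaction energy shifts by +2.7 kcal/mol. Over 71 counted steps of this class, the shift has its median at +2.2 kcal/mol; +1.9 kcal/mol to +3.1 kcal/mol holds eight of ten; this step, not one of those counted, lies inside that span. For a further step of this class, the estimate of the reaction energy at ωB97M-V/def2-TZVP is the value at B3LYP-D3(BJ)/def2-SVP plus 2.2 kcal/mol, usually to within 0.9 kcal/mol, as far as that span reaches from the median; the margin is on the shift between the two levels alone, not on how accurate either level is. Applied to this step, the rule turns -20.2 kcal/mol into -18.0 kcal/mol (plus 2.2 kcal/mol), against -17.5 kcal/mol at ωB97M-V/def2-TZVP, a gap of 0.5 kcal/mol, inside the margin; the rule aside, 2.7 kcal/mol separates the value at B3LYP-D3(BJ)/def2-SVP from the value at ωB97M-V/def2-TZVP.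

How often such an estimate holds was counted on some computed cases of the class; for further cases it may hold less often.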